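The forecaster could see the structures and the list of bonds that change. Hidden from it was every number of the calculation. The step as drawn is `c1(Oc2ccc(cc2)-c2cn([C@H]3CC[C@@H](CC3)[N:7]([C@@H]3C(OCC3)=O)CCC[CH2:1][Br:6])c3c2c(ncn3)N)ccccc1>>c1cccc(Oc2ccc(-c3c4c(n([C@H]5CC[C@@H](CC5)[N+:7]5(CCC[CH2:1]5)[C@H]5CCOC5=O)c3)ncnc4N)cc2)c1.[Br-:6]`. The drawing shows a ring closure in which an amine displaces bromide from its own chain. N7-C1 forms and C1-Br6 breaks. The product holds a five-membered ring with a formally cationic nitrogen, and bromide stands beside it as the anion.

What has to be known? Three things: the height of the barrier and the lengths of the two changing bonds at the saddle point. On the barrier, the forecaster reasoned that charge must separate as two neutral groups give a cation and an anion in the gas phase. It reasoned that only the attraction within the ion pair would offset this cost. The forecaster thought that the cyclohexyl ring and the lactone ring on N7 would raise the barrier. It also reasoned that the ester group would lower the nucleophilicity of N7. An unhindered primary carbon and a good leaving group should moderate the barrier. The forecaster concluded that the height would come from the balance of these effects.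

On the lengths, the forecaster reasoned that the gas phase would demand a long stretch of C1-Br6. The forecaster expected N7-C1 to be fairly short. It reasoned that the two rings on N7 and a bent approach would keep that bond somewhat longer than for a small amine.

Now the numbers, and what stands behind them must be clear. Behind structures and energies stands a neural network potential, OrbMol v2. Here gas-phase electronic energy is meant, measured from the minimum at the start of the path.

How high is the barrier? The computation yields a barrier of 30.5 kcal/mol. The blind forecast of 26.0 kcal/mol for the barrier came out 4.5 kcal/mol too low. And the energy balance of the step? It comes to a reaction energy of 1.3 kcal/mol, between the path's two minima, the products staying together as an ion pair. The path started from one starting conformer.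

How far have the two bonds changed at the transition state? A measure is needed for that, and Wiberg bond orders were taken from GFN2-xTB. The saddle point has a bond order of 0.50 for C1-Br6 in the transition structure and a bond order of 0.38 for N7-C1.

The lengths remain to be checked, one bond at a time. What does the breaking bond look like? The reactant has a C1-Br6 separation of 1.95 Å at the reactant end, and the saddle point has C1-Br6 at 2.55 Å at the saddle. The guess of 2.55 Å for C1-Br6 was right to the printed digit. And the forming bond? The product has an N7-C1 distance of 1.52 Å at the path's end, and the saddle point has N7-C1 measuring 1.96 Å in the transition structure. The forecast of 2.05 Å for N7-C1 was 0.09 Å too long. The potential stands in for ωB97M-V in def2-TZVPD. The uphill reaction energy belongs to the gas phase. A polar solvent stabilises the ammonium and bromide ions, and there such a ring closure runs downhill.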